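Start with what is on the paper. The diene `F/[CH:7]=[CH:6]/[CH:1]=[CH2:2]` has a fluorine on its end carbon C7 and a bare methylene end at C2, and C6 and C1 in the middle carry only hydrogen. The aldehyde `Fc1cc(F)cc(C[CH:4]=[O:9])c1` has its carbonyl carbon C4 double-bonded to O9 and joined to a methylene that carries a ring with two fluorines. That makes a difluorobenzyl group on C4.

Two new bonds must form, and they can be paired in two ways. On the ortho paths C7-C4 forms and C2-O9 forms, as in `F/[CH:7]=[CH:6]/[CH:1]=[CH2:2].Fc1cc(F)cc(C[CH:4]=[O:9])c1>>Fc1cc(F)cc(C[C@H:4]2[C@@H:7](F)[CH:6]=[CH:1][CH2:2][O:9]2)c1`. On the meta paths C2-C4 forms and C7-O9 forms, as in `F/[CH:7]=[CH:6]/[CH:1]=[CH2:2].Fc1cc(F)cc(C[CH:4]=[O:9])c1>>Fc1cc(F)cc(C[C@H:4]2[CH2:2][CH:1]=[CH:6][C@H:7](F)[O:9]2)c1`. Each pairing goes by two names, endo and exo, and on all four paths the reacting atoms form a ring of six atoms at the transition state. The products are `Fc1cc(F)cc(C[C@@H:4]2[O:9][CH2:2][CH:1]=[CH:6][C@@H:7]2F)c1` on the endo ortho path, `Fc1cc(F)cc(C[C@H:4]2[CH2:2][CH:1]=[CH:6][C@H:7](F)[O:9]2)c1` on the exo meta path, `Fc1cc(F)cc(C[C@H:4]2[O:9][CH2:2][CH:1]=[CH:6][C@@H:7]2F)c1` on the exo ortho path and `Fc1cc(F)cc(C[C@@H:4]2[CH2:2][CH:1]=[CH:6][C@H:7](F)[O:9]2)c1` on the endo meta path. On every path C4-O9 drops to a single bond and C6-C1 rises to a double bond, while C7-C6 and C1-C2 drop to single bonds.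

The forecaster reasoned that the fluorine on C7 would act as a weak donor and give the far end, C2, the larger frontier coefficient. It reasoned that C2 should pair with the carbonyl carbon C4 and O9 with C7. The forecaster expected that both ortho paths would lie above both meta paths, because C7 against C4 would be a poor electronic match with less room. The forecaster judged that the endo meta path would lie below the exo meta path, because the benzyl group would be far from the fluorine and its ring would gain weak contact with the diene. The forecaster argued that the exo ortho path would lie below the endo ortho path, because endo would bring the benzyl group next to the fluorine.

What follows is electronic energy at ωB97M-V/def2-TZVP on geometries from B3LYP-D3(BJ)/def2-SVP in the gas phase, with each barrier counted from the separated molecules, wherever nothing else is named. The blind forecast that the barriers would rise in the order the endo meta path, the exo meta path, the exo ortho path and the endo ortho path holds as far as the calculation tells them apart: in rising order of the barrier in electronic energy above the separated molecules at ωB97M-V/def2-TZVP//B3LYP-D3(BJ)/def2-SVP in the gas phase: the endo meta path, 19.8 kcal/mol, and the exo meta path, 20.6 kcal/mol, about the same; the endo ortho path, 23.8 kcal/mol, and the exo ortho path, 24.4 kcal/mol, about the same.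

Bond orders are Wiberg bond orders in the IAO basis, at B3LYP-D3(BJ)/def2-SVP. Follow the endo ortho path to its transition state, where C7-C4 and C2-O9 are the bonds to watch. C7-C4 has covered 47% of the way to its product bond order at the transition state of the endo ortho path, and C2-O9 has covered 36% of the way to its product bond order. On average the two forming bonds stand at 42% of their change in bond order, and the transition state of the endo ortho path is central.

The exo meta path has C2-C4 and C7-O9 to watch. C2-C4 has covered 47% of the way to its product bond order at the transition state of the exo meta path, and C7-O9 has covered 30% of the way to its product bond order. C2-C4 is further along than C7-O9 at the transition state of the exo meta path. On average the two forming bonds stand at 38% of their change in bond order at the transition state of the exo meta path, and the transition state of the exo meta path is early.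

The exo ortho path forms C7-C4 and C2-O9 again. C7-C4 has covered 46% of the way to its product bond order at the transition state of the exo ortho path, and C2-O9 has covered 36% of the way to its product bond order. On average the two forming bonds stand at 41% of their change in bond order, and the transition state of the exo ortho path is central.

The endo meta path forms C2-C4 and C7-O9 again. C2-C4 has covered 49% of the way to its product bond order at the transition state of the endo meta path, and C7-O9 has covered 28% of the way to its product bond order. At the transition state of the endo meta path, C2-C4 is further along than C7-O9. On average the two forming bonds stand at 38% of their change in bond order at the transition state of the endo meta path, and the transition state of the endo meta path is early.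

Back to the energies, with the two meta paths side by side. The barrier in electronic energy above the separated molecules at ωB97M-V/def2-TZVP//B3LYP-D3(BJ)/def2-SVP in the gas phase of the endo meta path and that of the exo meta path lie 0.8 kcal/mol apart, which counts as about the same. The endo meta path and the exo meta path lie too close to name a winner. Now the ortho paths beside the endo meta path. The barrier in electronic energy above the separated molecules at ωB97M-V/def2-TZVP//B3LYP-D3(BJ)/def2-SVP in the gas phase of the endo meta path lies 4.0 kcal/mol below that of the endo ortho path. The barrier in electronic energy above the separated molecules at ωB97M-V/def2-TZVP//B3LYP-D3(BJ)/def2-SVP in the gas phase of the endo meta path lies 4.6 kcal/mol below that of the exo ortho path.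

How evenly do the two new bonds come on at each transition state? In rising order of the synchronicity at the transition state: the endo meta path, 0.73, and the exo meta path, 0.78, about the same; the endo ortho path, 0.86, and the exo ortho path, 0.88, about the same.

Now the product side of each path. In rising order of the reaction energy in electronic energy between the separate, relaxed molecules of the two sides at ωB97M-V/def2-TZVP//B3LYP-D3(BJ)/def2-SVP in the gas phase: the exo meta path, -38.3 kcal/mol; the endo meta path, -36.3 kcal/mol; the exo ortho path, -30.3 kcal/mol; the endo ortho path, -27.5 kcal/mol. Does the reaction energy go along with the barrier here?

Among the four paths, in every pair that differs in both, the lower barrier in electronic energy above the separated molecules at ωB97M-V/def2-TZVP//B3LYP-D3(BJ)/def2-SVP in the gas phase goes with the lower reaction energy between the separate, relaxed molecules of the two sides.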